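Let us begin with the bonds that change, read off the drawing: `CC(C)(C)O/[CH:1]=[CH:5]/[CH2:8][O:2][C:9]#[N:3]>>CC(C)(C)O[C@@H:1]([CH:5]=[CH2:8])[N:3]=[C:9]=[O:2]`. On the left we have an allyl cyanate whose alkene carries a tert-butoxy group at its remote end; on the right an allyl isocyanate with a terminal vinyl group. N3-C1 forms and O2-C8 breaks, and the reacting atoms make a ring of six atoms at the transition state.

Bond by bond, the Wiberg order (IAO basis, at B3LYP-D3(BJ)/def2-SVP) at the reactant end of the path, then at the transition state, then at the product end: N3-C1 0.01, 0.07, 0.92; O2-C8 0.79, 0.35, 0.00; C9-O2 1.21, 1.45, 1.88; C8-C5 1.08, 1.42, 1.97; N3-C9 2.72, 2.47, 1.98; C5-C1 1.74, 1.44, 0.99.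

O2-C8 is the link between the allylic methylene group and the cyanate oxygen, while N3-C1 joins the cyanate nitrogen to the alkene carbon that bears the tert-butoxy group; in the calculation, at the transition state O2-C8, which breaks, has gone through 56% of its change in bond order, the most among the bonds that form or break, and N3-C1, which forms, through 7%, the least. A synchronicity of 1 would mean that the bonds that form or break (N3-C1 and O2-C8) have all gone through the same share of their change in bond order at the transition state; it is 0.23, and the bonds that only change their order are not counted in it.

The IAO charges on the labelled atoms, at B3LYP-D3(BJ)/def2-SVP, in e, again at the reactant end of the path, the transition state and the product end: N3 -0.35, -0.47, -0.34; C9 0.31, 0.34, 0.50; O2 -0.31, -0.41, -0.36; C8 -0.04, -0.10, -0.28; C5 -0.26, -0.23, -0.13; C1 0.11, 0.19, 0.21.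

N3 is the terminal atom of the cyanate group, triply bonded to C9 as drawn, and O2 sits on the other side of that same carbon; the computed charges show that on the way to the transition state N3 and O2 have become more negative by 0.12 e and 0.10 e: the two largest such shifts among the labelled atoms. In the product drawing N3 is the isocyanate nitrogen, attached to C1, and along the whole path N3 is more negative at the transition state than at either end of the path: by 0.12 e than at the reactant end, by 0.13 e than at the product end.

Added up over the changing bonds that end at one atom, the Wiberg orders at the reactant end of the path, at the transition state and at the product end come to: N3 (N3-C1 and N3-C9): 2.73, 2.54, 2.90, lowest at the transition state; O2 (O2-C8 and C9-O2): 2.00, 1.80, 1.88, at the transition state neither lowest nor highest by as much as 0.10. Where a labelled atom with two or more changing bonds is more negative at the transition state than at either end of the path, the sum of these bonds' orders is lowest at the transition state, by 0.10 or more against both ends, in 95 of every 100 such atoms in the steps computed for this set as this one was, neither lowest nor highest by that much in 5, and highest in 0; N3 belongs to the 95 with the lowest sum at the transition state.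

For the passage of the cyanate group from the methylene end of the allyl unit to the alkoxy-bearing end, we get a barrier of 9.9 kcal/mol in electronic energy above the reactant at its lowest located minimum at ωB97M-V/def2-TZVP//B3LYP-D3(BJ)/def2-SVP in the gas phase.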